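In `CC(C)([CH:5]=[O:1])c1ccccn1` and `CC(=O)N(C)C(C)(C)[CH:5]=[O:1]` the aldehyde carbon C5 is bonded to a quaternary carbon that carries two methyl groups. The third group on that carbon is the one change: a 2-pyridyl ring in one member, an acetyl(methyl)amino group in the other. The changed group therefore stands on the carbon next to C5 and on no atom that gains or loses a bond. The partner in both reactions is methanol, `CO`. With labels, and with the 2-pyridyl member as the example, the reaction is drawn as `[CH3:7][OH:3].CC(C)(c1ccccn1)[CH:5]=[O:1]>>[CH2:7]=[O:3].CC(C)(c1ccccn1)[CH2:5][OH:1]`. In both members H7-C5 and H3-O1 form, H7-C7 and O3-H3 break, C7-O3 rises to a double bond and C5-O1 drops to a single bond.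

The forecaster reasoned that the ring nitrogen of the 2-pyridyl member would lie within reach of the methanol hydroxyl and could polarize the breaking O3-H3 bond. The rigid ring should keep the cost of that contact small. In the acetyl(methyl)amino member the forecaster expected a nitrogen lone pair tied up with the acetyl carbonyl and a poor acceptor. The amide oxygen would sit one bond further out on a freely rotating group, and organizing it for the proton transfer should cost more. The forecaster expected the 2-pyridyl member to have the lower barrier, and it guessed a figure for the gap.

The level is ωB97M-V/def2-TZVP//B3LYP-D3(BJ)/def2-SVP in the gas phase and the energies are given in electronic energy, unless something else is named; a barrier is counted from the separated molecules. The blind forecast that the 2-pyridyl member would have the lower barrier holds: the barrier in electronic energy above the separated molecules at ωB97M-V/def2-TZVP//B3LYP-D3(BJ)/def2-SVP in the gas phase for the acetyl(methyl)amino member, 31.7 kcal/mol, is higher than that for the 2-pyridyl member, 28.7 kcal/mol. On the size of the gap, the blind forecast of 2.0 kcal/mol for the gap by which the 2-pyridyl member would lie below the other, both barriers taken in electronic energy above the separated molecules at ωB97M-V/def2-TZVP//B3LYP-D3(BJ)/def2-SVP in the gas phase, came out 1.0 kcal/mol too small, which counts as a hit. For the change of group itself, the barrier in electronic energy above the separated molecules at ωB97M-V/def2-TZVP//B3LYP-D3(BJ)/def2-SVP in the gas phase of the acetyl(methyl)amino member lies 3.0 kcal/mol above that of the 2-pyridyl member.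

The transition states come next. Bond orders are Wiberg bond orders in the IAO basis, at B3LYP-D3(BJ)/def2-SVP. The changed group stands next to C5, and the bond to ask about at the outset is the one that reaches C5, H7-C5, with its partner H7-C7. H7-C5, H3-O1, H7-C7 and O3-H3 are about equally far along at the transition state of the 2-pyridyl member. At the transition state of the acetyl(methyl)amino member, H7-C7 and H7-C5 are about equally far along. The proton that moves between the two oxygens is the other question, and at the transition state of the acetyl(methyl)amino member, H3-O1 and O3-H3 are about equally far along. Set side by side, the two members are about the same in the H7-C5 distance, the H3-O1 distance, the H7-C7 distance, the O3-H3 distance, the share of its change in bond order that H7-C5 has made, the share of its change in bond order that H3-O1 has made, the share of its change in bond order that H7-C7 has made and the share of its change in bond order that O3-H3 has made, all at the transition state. As for the position on the path, the transition state is central in both members.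

On the product side of the step, the reaction energy in electronic energy between the separate, relaxed molecules of the two sides at ωB97M-V/def2-TZVP//B3LYP-D3(BJ)/def2-SVP in the gas phase for the 2-pyridyl member, 2.4 kcal/mol, is lower than that for the acetyl(methyl)amino member, 5.1 kcal/mol. With the energies taken from the functional that supplied the geometries, the barrier in electronic energy above the separated molecules at B3LYP-D3(BJ)/def2-SVP in the gas phase for the 2-pyridyl member, 19.7 kcal/mol, is lower than that for the acetyl(methyl)amino member, 22.9 kcal/mol.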